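`C[C:9](N[O:2][CH:5]=O)=[O:8]`

Start with the ring. At the saddle point the reacting atoms C9, O8, C5 and O2 form a ring of four atoms. I want to see where that ring comes from, so I read the reactant, `C[C:9](N[O:2][CH:5]=O)=[O:8]`.

C9 is the acetyl carbon. It carries a methyl group, the nitrogen, and O8 by a double bond. The nitrogen is bonded to O2. O2 carries the formyl carbon C5. So the chain runs O8, C9, nitrogen, O2, C5. The nitrogen links C9 and O2 but is no member of the ring of reacting atoms.

Now the product, `C[C:9]1([O:8][CH:5]=O)N[O:2]1`. The formyl group has left O2 and sits on O8. That means C5-O2 breaks and C5-O8 forms. O2 is then free to bond to carbon, and C9-O2 forms. That closes a ring of three atoms in the product: C9, the nitrogen and O2. C9-O8 drops to a single bond. I count two bonds that form and one that breaks. All of it happens in the same step.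

What do I want to know? How high is the barrier for this formyl shift with ring closure? How does the product compare in energy with the reactant? And how much does the answer depend on the level at which the energy is taken?

I need a convention before any number: the level is B3LYP-D3(BJ)/def2-SVP in the gas phase and the energies are given in electronic energy, unless something else is named; a barrier is counted from the minimum at the reactant end of the path. The geometries come from that level, and the other levels are single points on them.

For the height of the step, the calculation finds a barrier of 65.6 kcal/mol in electronic energy above the minimum at the reactant end of the path at B3LYP-D3(BJ)/def2-SVP in the gas phase. For the two ends of the path I get a reaction energy in electronic energy between the minima at the two ends of the path at B3LYP-D3(BJ)/def2-SVP in the gas phase that comes to 28.2 kcal/mol.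

Next I turn to the second level. That yields a barrier of 66.1 kcal/mol in electronic energy above the minimum at the reactant end of the path at B3LYP/def2-SVP//B3LYP-D3(BJ)/def2-SVP in the gas phase. Between these two, at B3LYP-D3(BJ)/def2-SVP, in electronic energy, the D3(BJ) dispersion term moves the barrier, counted from the minimum at the reactant end of the path, by 0.5 kcal/mol, which counts as about the same. The product side then has a reaction energy in electronic energy between the minima at the two ends of the path at B3LYP/def2-SVP//B3LYP-D3(BJ)/def2-SVP in the gas phase that comes to 28.5 kcal/mol.

Now the third level, where the single points give a barrier of 63.9 kcal/mol in electronic energy above the minimum at the reactant end of the path at M06-2X/def2-TZVP//B3LYP-D3(BJ)/def2-SVP in the gas phase. The same single points lead to a reaction energy in electronic energy between the minima at the two ends of the path at M06-2X/def2-TZVP//B3LYP-D3(BJ)/def2-SVP in the gas phase that comes to 22.5 kcal/mol. Against the geometry's own level, in electronic energy in the gas phase, the change from B3LYP-D3(BJ)/def2-SVP to M06-2X/def2-TZVP//B3LYP-D3(BJ)/def2-SVP lowers the barrier, counted from the minimum at the reactant end of the path, by 1.7 kcal/mol.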